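You want the bonds that have to be made and broken, label by label, and they stand in this drawing: `C[N:1]=[CH2:6].C=[CH:5][CH3:4]>>C[NH:1][CH3:6].C=[C:5]=[CH2:4]`. What changes in this step is this: a carbon-hydrogen bond forms, a hydrogen-nitrogen bond forms, two carbon-hydrogen bonds break, a carbon-carbon single bond becomes a double bond and a carbon-nitrogen double bond becomes a single bond; the class of this step holds steps that start from two molecules, taken from a public data set and computed anew, that share one pattern of such changes with it. Membership goes by the changing bonds and by which of them share an atom, not by what else the molecules bear; the largest member has 9 non-hydrogen atoms. Which bonds are they by label? C6-H5 and N1-H4 are the two new ones, and C5-H5 and C4-H4 are the two that break. C4-C5 rises to a double bond, and C6-N1 drops to a single bond. What are the two molecules that meet here? On the left you have a small imine: N1 carries a methyl group and a double bond to C6, and C6 is a methylene end. Its partner is propene. C5 is the middle carbon of that molecule: it bears H5 and a double bond to a methylene end of its own, and a single bond joins it to C4, the methyl carbon, which bears H4. How do the reacting atoms stand at the saddle point? They form a ring of six atoms: N1, C6, H5, C5, C4 and H4. What is new on the right? One product is dimethylamine, where N1 bears the former H4 and C6 is a methyl carbon that holds the former H5. The other is allene, where C5 bears no hydrogen and stands between two double bonds, and C4 is a methylene end. The two barriers are taken from the separated molecules; one level serves throughout, B3LYP-D3(BJ)/def2-SVP, for geometries and harmonic frequencies too; free energies are for ideal gases at 1 atm each, 298.15 K; in this class two molecules meet at the saddle point. To reach a free energy of activation the electronic barrier is corrected for zero-point energy, for thermal enthalpy and, through minus the temperature times its change, for entropy. In electronic energy the barrier is 49.6 kcal/mol, in free energy 58.1 kcal/mol: this step's correction comes to +8.5 kcal/mol. Two molecules become one unit at the saddle point, so free motion turns into vibration: the entropy term alone comes to +12.3 kcal/mol. +8.6 kcal/mol is the median correction over 43 of the class's steps, and +7.4 kcal/mol to +9.4 kcal/mol holds four in five of them; the step told here lies inside that range. For a further step of the class: its electronic barrier plus 8.6 kcal/mol, margin 1.2 kcal/mol: enough in at least four of five counted steps. 49.6 kcal/mol plus 8.6 kcal/mol makes 58.2 kcal/mol; computed: 58.1 kcal/mol; the gap, 0.1 kcal/mol, lies inside the margin. This step's electronic barrier is better taken from ωB97M-V/def2-TZVP, which on the same geometries gives 59.1 kcal/mol.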